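`C[Si](C)(C)[N:9]=[N+:2]=[N-:8].COC[CH:5]=[CH2:3]>>COC[C@H:5]1[N:8]=[N:2][N:9]([Si](C)(C)C)[CH2:3]1`

`C[Si](C)(C)[N:9]=[N+:2]=[N-:8].CC(=O)O[CH:5]=[CH2:3]>>CC(=O)O[C@@H:5]1[N:8]=[N:2][N:9]([Si](C)(C)C)[CH2:3]1`

As drawn, from left to right, either reaction is a 1,3-dipolar cycloaddition of an azide to an alkene.

One swap separates the two structures: C5 carries a methoxymethyl group in the methoxymethyl member and an acetoxy group in the acetoxy member. Everything else is shared. The azide partner in both is trimethylsilyl azide, a chain of three nitrogens: N9 bears the silyl group, N2 is the central atom with the formal plus charge, and N8 is the terminal atom with the formal minus charge. The alkene partner is allyl methyl ether in the methoxymethyl member and vinyl acetate in the acetoxy member. In each, C3 is the unsubstituted methylene end of the double bond and C5 the substituted end. Two bonds form: N9-C3 and N8-C5. No bond breaks as drawn. C3-C5 drops to a single bond, and N9-N2 drops to a single bond. Note the position of the varied group: directly on C5, an atom that gains a bond. In the methoxymethyl member, a methylene carbon links C5 to the ether oxygen; in the acetoxy member, the ester oxygen is bonded directly to C5. Each product is a triazoline, a five-membered ring of N9, N2, N8, C5 and C3, with N2-N8 drawn as a double bond and the silyl group still on N9.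

For either member a barrier is the height above the separated molecules; the geometries come from B3LYP-D3(BJ)/def2-SVP for both kinds of energy, the harmonic frequencies from the same level; a gap is called only where it is larger than 1.0 kcal/mol; the barriers are given at B3LYP-D3(BJ)/def2-SVP, in the gas phase, all of them; 298.15 K and 1 atm, ideal gas, are the conditions of the free energies; two freely moving molecules have become one body at the saddle point, which trades translation and rotation for vibration, and the free energy counts this trade where the electronic energy does not. In electronic energy, the methoxymethyl member has a barrier of 16.6 kcal/mol and the acetoxy member one of 17.3 kcal/mol, a gap of 0.7 kcal/mol: too close to call. In free energy the barrier is 30.2 kcal/mol for the methoxymethyl member and 33.1 kcal/mol for the acetoxy member; the gap is 2.9 kcal/mol, and the lower barrier is the methoxymethyl member's. The change from electronic energy to free energy moves the methoxymethyl member's barrier by +13.6 kcal/mol and the acetoxy member's by +15.8 kcal/mol; the gap, the acetoxy member's barrier less the methoxymethyl member's, goes from +0.7 kcal/mol to +2.9 kcal/mol: a move of 2.2 kcal/mol. For the 490 pairs counted in this class, which 505 reactions make up, 13.8 kcal/mol is the median size of a barrier's move and 0.5 kcal/mol that of a gap's; eight of ten gaps move by 1.0 kcal/mol or less; among the 278 pairs with a called gap in electronic energy the order is the same in free energy for 222, the other way round for none and too close to call for 56; this pair is among those counted. Turning to a further pair of the class, what the gap is in electronic energy serves as the estimate in free energy, and eight of ten stay within 1.0 kcal/mol of that; against a gap's 0.5 kcal/mol, a barrier's own median move is 13.8 kcal/mol: twice as much or more; the 1.0 kcal/mol comes from the spread of the gaps' moves and says nothing of the error of the harmonic treatment. For this pair the gap's move is 2.2 kcal/mol: beyond the 1.0 kcal/mol that covers eight cases of ten; the order of the two is too close to call in electronic energy and called in free energy, with the methoxymethyl member the lower.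

How often such an estimate holds was counted on some computed cases of the class; for further cases it may hold less often.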